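Start with what sits around the reacting atoms. In the azide `N#CC[N:6]=[N+:8]=[N-:3]` the substituted nitrogen N6 carries a methylene group that bears a cyano group, N8 is the central nitrogen with the formal positive charge, and N3 is the terminal nitrogen with the formal negative charge. In the alkene `[CH2:7]=[CH:4]C(=O)NC` the carbon C4 is attached to the carbonyl carbon of an N-methyl amide, while C7 is an unsubstituted methylene end. With the labels in place the step is `N#CC[N:6]=[N+:8]=[N-:3].CNC(=O)[CH:4]=[CH2:7]>>CNC(=O)[C@H:4]1[N:6](CC#N)[N:8]=[N:3][CH2:7]1`.

Two new bonds close the ring of the product `CNC(=O)[C@@H:4]1[CH2:7][N:3]=[N:8][N:6]1CC#N`: N6-C4 forms, and N3-C7 forms. So the substituted nitrogen ends up next to the carbon that carries the amide, and the terminal nitrogen is joined to the methylene end. C4-C7 drops to a single bond, and so does N6-N8. At the saddle point the reacting atoms form a ring of five atoms, and the amide carbonyl group is s-trans to the reacting C4-C7 double bond. The structures of the saddle point and of the minima on both sides were optimised at B3LYP-D3(BJ)/def2-SVP in the gas phase; every other level is a single point on them.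

How high is the barrier, and how far does the number differ from level to level? For what comes now, energies are given in electronic energy at B3LYP-D3(BJ)/def2-SVP in the gas phase, unless something else is named, and a barrier is counted from the separated molecules.

The shifts come before the barriers themselves. Leaving out the D3(BJ) term is one change of level: going from B3LYP-D3(BJ)/def2-SVP to B3LYP/def2-SVP//B3LYP-D3(BJ)/def2-SVP, in electronic energy in the gas phase, raises the barrier, counted from the separated molecules, by 9.5 kcal/mol. With the range-separated level in the same basis set, going from B3LYP-D3(BJ)/def2-SVP to ωB97X-D/def2-SVP//B3LYP-D3(BJ)/def2-SVP, in electronic energy in the gas phase, raises the barrier, counted from the separated molecules, by 4.6 kcal/mol. Then come the two levels with the triple-zeta basis set. Going from B3LYP-D3(BJ)/def2-SVP to PBE0-D3(BJ)/def2-TZVP//B3LYP-D3(BJ)/def2-SVP, in electronic energy in the gas phase, raises the barrier, counted from the separated molecules, by 3.7 kcal/mol. Going from B3LYP-D3(BJ)/def2-SVP to M06-2X/def2-TZVP//B3LYP-D3(BJ)/def2-SVP, in electronic energy in the gas phase, raises the barrier, counted from the separated molecules, by 8.8 kcal/mol.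

What are the barriers themselves? In the calculation, keeping the structures of the saddle point and of the minima on both sides as B3LYP-D3(BJ)/def2-SVP gave them, the barrier in electronic energy above the separated molecules in the gas phase is 7.7 kcal/mol at B3LYP-D3(BJ)/def2-SVP, 17.1 kcal/mol at B3LYP/def2-SVP, 16.5 kcal/mol at M06-2X/def2-TZVP, 11.4 kcal/mol at PBE0-D3(BJ)/def2-TZVP and 12.2 kcal/mol at ωB97X-D/def2-SVP.

What about the energy of the ring closure as a whole? At the geometry's own level the step has a reaction energy in electronic energy between the separate, relaxed molecules of the two sides at B3LYP-D3(BJ)/def2-SVP in the gas phase that comes to -30.5 kcal/mol. The same question put to the next level has as its answer a reaction energy in electronic energy between the separate, relaxed molecules of the two sides at B3LYP/def2-SVP//B3LYP-D3(BJ)/def2-SVP in the gas phase that comes to -21.7 kcal/mol. Next is a reaction energy in electronic energy between the separate, relaxed molecules of the two sides at ωB97X-D/def2-SVP//B3LYP-D3(BJ)/def2-SVP in the gas phase that comes to -37.1 kcal/mol. The single points then give a reaction energy in electronic energy between the separate, relaxed molecules of the two sides at PBE0-D3(BJ)/def2-TZVP//B3LYP-D3(BJ)/def2-SVP in the gas phase that comes to -32.1 kcal/mol. Closing the series is a reaction energy in electronic energy between the separate, relaxed molecules of the two sides at M06-2X/def2-TZVP//B3LYP-D3(BJ)/def2-SVP in the gas phase that comes to -29.3 kcal/mol.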